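`O=C1CC[N+:2](=[CH2:7])[N-:8]1.CC(=O)[C:5](C)=[CH2:3]`

The bonds to be made are C7-C3 and N8-C5, in `O=C1CC[N+:2](=[CH2:7])[N-:8]1.CC(=O)[C:5](C)=[CH2:3]>>CC(=O)[C@@:5]1(C)[N:8]2C(=O)CC[N:2]2[CH2:7][CH2:3]1`. C7-N2 drops to a single bond, and C3-C5 drops to a single bond. The step drawn here, read from left to right, is a 1,3-dipolar cycloaddition of an azomethine imine to an alkene.

One reactant, `[CH2:7]=[N+:2]1CCC(=O)[N-:8]1`, is a five-membered ring. Its ring atoms are the carbonyl carbon, two methylene carbons, N2 and N8. N2 carries the positive charge and the double bond to the methylene carbon C7, which stands outside the ring. N8 carries the negative charge, is bonded to N2 and is joined to the carbonyl carbon. The other reactant, `[CH2:3]=[C:5](C)C(C)=O`, has a double bond between the methylene carbon C3 and C5, and C5 also bears a methyl group and an acetyl group.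

The chain C7, N2, N8 has two ends, C7 and N8, and the double bond has two ends, C3 and C5. In the product C7 is tied to C3 and N8 to C5, and a new ring runs through C5, N8, N2, C7 and C3. C5 there is a stereocentre with four different neighbours: the methyl carbon, the acetyl carbon, N8 and C3. The formal charges on N2 and N8 are gone. The product, `CC(=O)[C@]1(C)CCN2CCC(=O)N21`, has two five-membered rings, and they share one nitrogen-nitrogen bond.

Reading the path calls for two conventions. Unless the sentence names something else, read every energy as electronic energy at B3LYP-D3(BJ)/def2-SVP in the gas phase and every barrier as measured from the complex of the two partners. Here by bond order is meant the Wiberg bond order in the IAO basis. The atom pairs to watch are C7 with C3 and N8 with C5: the point at 1% of the stretch of the path in which the bonds change has an electronic energy at B3LYP-D3(BJ)/def2-SVP in the gas phase of 2.4 kcal/mol above the complex of the two partners, with 2.60 Å for C7-C3 (bond order 0.09), 2.75 Å for N8-C5 (0.04).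

Do the two new bonds change together or one after the other? Along the path N8-C5 lags behind C7-C3. C7-C3 reaches half of its change at 31% of the stretch of the path in which the bonds change, and N8-C5 reaches half of its change at 69% of that stretch. The path runs in two stages through a single transition state, with no minimum between them.

Where does the transition state lie? 29% of the stretch of the path in which the bonds change lies before the transition state. At the transition state the two forming bonds stand, on average, at 31% of their change in bond order; under 40% counts as early and over 60% as late, so it is early; the per cent of the stretch measures something else, the place on the way.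

How high does it stand? The climb comes out as a barrier of 7.8 kcal/mol at B3LYP-D3(BJ)/def2-SVP in the gas phase, in electronic energy, above the complex of the two partners. Right beside it comes a barrier of 12.6 kcal/mol at ωB97M-V/def2-TZVP//B3LYP-D3(BJ)/def2-SVP in the gas phase, in electronic energy, above the complex of the two partners.

Which of the two new bonds has come further at the transition state? At the transition state, N8-C5 is less advanced than C7-C3. The pairs C7 with C3 and N8 with C5 are the ones to look at again: the point at 29% of the stretch of the path in which the bonds change has an electronic energy at B3LYP-D3(BJ)/def2-SVP in the gas phase of 7.8 kcal/mol above the complex of the two partners, with 2.03 Å for C7-C3 (bond order 0.47), 2.54 Å for N8-C5 (0.17). The path goes on beyond the point at 29% of that stretch: the energy there is still 31.7 kcal/mol above the minimum at the product end of the path. For the whole step the calculation gives a -23.9 kcal/mol reaction energy at B3LYP-D3(BJ)/def2-SVP in the gas phase, in electronic energy, between the minima at the two ends of the path.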